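The forecaster had the structures in front of it, the bonds that change, the level and the medium, and it had no number from the calculation. The reactant is `COC(=O)[C@@H:2]([CH3:7])[O:6][CH:5]=[O:4]`. Its carbon C2 carries an ester group, the methyl carbon C7 and the oxygen O6. O6 leads on to the carbon C5, which has a double bond to O4, and H7 is one of the hydrogens on C7. The products are `C=CC(=O)OC` and `O=CO`.

The step drawn here, read from left to right, is an ester pyrolysis (syn elimination of an acid from a carboxylic or carbonic ester).

H7-O4 forms, H7-C7 breaks and C2-O6 breaks. C7-C2 rises to a double bond, O6-C5 rises to a double bond and C5-O4 drops to a single bond. The atoms H7, C7, C2, O6, C5 and O4 form a ring of six atoms at the transition state.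

How high should the climb be? The forecaster reasoned that a strong carbon-oxygen bond and a carbon-hydrogen bond must both stretch before the new bonds can repay the cost. Two features of the substrate should ease this. The secondary carbon C2 should carry developing positive character better than a primary one, and the emerging double bond should gain from conjugation with the ester group. The same ester group should work against cationic character at C2, so the forecaster judged the net lowering to be moderate. It guessed a single value for the barrier.

What should the transition state look like? The forecaster pictured C2-O6 as strongly stretched. It pictured H7 roughly midway between C7 and O4. It guessed a length for C2-O6 and one for H7-O4. It concluded that the transition state should stand central between reactant and product.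

How high is the barrier in the calculation? What follows is free energy (harmonic, 1 M) at PBE0-D3(BJ)/def2-SVP on geometries from B3LYP-D3(BJ)/def2-SVP in the gas phase wherever nothing else is named, with each barrier counted from the minimum at the reactant end of the path. The climb comes out as a barrier of 44.6 kcal/mol in free energy (harmonic, 1 M) above the minimum at the reactant end of the path at PBE0-D3(BJ)/def2-SVP//B3LYP-D3(BJ)/def2-SVP in the gas phase. The blind forecast of 44.0 kcal/mol for the barrier in free energy (harmonic, 1 M) above the minimum at the reactant end of the path at PBE0-D3(BJ)/def2-SVP//B3LYP-D3(BJ)/def2-SVP in the gas phase lies 0.6 kcal/mol under the calculated value and counts as a hit. The step as a whole carries a reaction energy of 3.8 kcal/mol in free energy (harmonic, 1 M) between the minima at the two ends of the path at PBE0-D3(BJ)/def2-SVP//B3LYP-D3(BJ)/def2-SVP in the gas phase.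

Where do the atoms stand at the saddle point? The path takes C2-O6 from C2-O6 measuring 1.44 Å at the reactant end of the path to C2-O6 measuring 2.02 Å at the transition state. The forecast of 2.05 Å for C2-O6 is 0.03 Å longer than the calculated value and counts as a hit. On the carbon side of the hydrogen, the path runs from H7-C7 measuring 1.10 Å at the reactant end of the path to H7-C7 measuring 1.30 Å at the transition state. On the oxygen side, the optimised structure has H7-O4 measuring 1.33 Å. The forecast of 1.35 Å for H7-O4 is 0.02 Å longer than the calculated value and counts as a hit. The path ends with H7-O4 measuring 0.99 Å at the product end of the path. The four atoms H7, C7, C2 and O6 show an angle H7-C7-C2-O6 of 4° at the transition state.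

What do the atoms carry in charge? The charges are IAO charges and the bond orders are of Wiberg's kind, in the IAO basis, at B3LYP-D3(BJ)/def2-SVP. For the hydrogen in transit, the path runs from H7 with a charge of 0.14 e at the reactant end of the path to H7 with a charge of 0.28 e at the transition state. For the departing oxygen, it runs from O6 with a charge of -0.33 e at the reactant end of the path to O6 with a charge of -0.46 e at the transition state.

And how far has each bond come? Among the bonds whose order changes between heavy atoms, the saddle point shows C7-C2 with a bond order of 1.36, O6-C5 with a bond order of 1.46 and C5-O4 with a bond order of 1.47. For the bonds that form and break, H7-O4 has made 47% of its change in bond order, H7-C7 has made 50% of its change in bond order and C2-O6 has made 62% of its change in bond order. At the transition state, H7-C7 and H7-O4 are about equally far along. Along the path the bonds change in one stage. Across the reacting bonds, the calculation gives a synchronicity of 0.92 at the transition state. On average the three forming and breaking bonds stand at 53% of their change in bond order at the transition state. The blind forecast that the transition state would be central holds: the transition state is central.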